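Student: How high is the barrier when the end of an ethoxy chain adds across the aldehyde of `CCO[C@@H](C)C=O`, and what does the transition state look like?

Tutor: Let me begin where a forecaster began who saw only the drawn structures. The forecaster thought of an ene-type addition in which a saturated carbon-hydrogen bond would play the part of the alkene. The forecaster reasoned that such a bond is costly to break while the same carbon attacks a carbonyl group, since there would be no pi system to spread the developing electron deficiency. It reasoned further that the ether oxygen in the chain would give the departing hydrogen only some help on its way toward the carbonyl oxygen. The forecaster also pictured an awkward approach of the carbonyl group to the carbon that gives up the hydrogen. For these reasons it expected a costly climb and committed to one value for the barrier. The forecaster argued that the hydrogen transfer should be balanced, because the climb would be steep while the reaction would release only some energy. It therefore expected a stretched bond from carbon to hydrogen, a partly made bond from oxygen to hydrogen, and a transition state that would be central.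

Now look at the structures yourself, written with labels as `C[C@H](OC[CH3:6])[CH:2]=[O:4]>>C[C@@H]1OC[CH2:6][C@H:2]1[OH:4]`. The reactant carries an aldehyde, C2 with its oxygen O4, next to the carbon that bears the ethoxy group. C6 is the end carbon of that ethoxy group, and H6 is one of its hydrogens. Two bonds form, C6-C2 and O4-H6. One bond, C6-H6, breaks. In the drawing C2-O4 drops to a single bond. The product `C[C@@H]1OC[CH2:6][C@H:2]1[OH:4]` holds a ring of five atoms as drawn, with a hydroxyl group on C2. At the saddle point the reacting atoms C6, H6, O4 and C2 make up a ring of four atoms.

Geometry comes before energy. In the reactant minimum the optimised structure has C6-H6 measuring 1.10 Å at the reactant end of the path. At the saddle point the same bond appears as C6-H6 measuring 1.43 Å at the transition state. On this length, the forecast of 1.40 Å for C6-H6 is 0.03 Å shorter than the calculated value and counts as a hit. The hydrogen is on its way to the oxygen, and the calculation finds O4-H6 measuring 1.34 Å. The forecast of 1.30 Å for O4-H6 is 0.04 Å shorter than the calculated value and counts as a hit. The carbon-carbon contact is also part of the saddle point, with C6-C2 measuring 1.97 Å. The saddle point has a single imaginary frequency of 2089i cm-1. As for what moves in that mode, of the stretching of the three forming and breaking bonds in the imaginary mode, C6-H6 makes up 56%, and of the stretching of the three forming and breaking bonds in the imaginary mode, O4-H6 makes up 44%.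

How far has each bond come? A word on the quantities: the charges are IAO charges and the bond orders are of Wiberg's kind, in the IAO basis, at B3LYP-D3(BJ)/def2-SVP. For the breaking bond, C6-H6 has covered 73% of the way to its product bond order at the transition state. For the two forming bonds, C6-C2 has covered 46% of the way to its product bond order, and O4-H6 has covered 28% of the way to its product bond order. Over all of them, on average the three forming and breaking bonds stand at 49% of their change in bond order. Regarding where the saddle point lies between the two ends, the blind forecast that the transition state would be central holds: this is a central transition state.

The charges on the migrating hydrogen and on the oxygen that receives it can be set side by side. The hydrogen goes from H6 with a charge of 0.13 e at the reactant end of the path to H6 with a charge of 0.38 e at the transition state. The oxygen goes from O4 with a charge of -0.37 e at the reactant end of the path to O4 with a charge of -0.63 e at the transition state.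

That leaves your question about the height. The convention is this: unless something else is named, an energy here is an electronic energy at ωB97M-V/def2-TZVP on geometries from B3LYP-D3(BJ)/def2-SVP in the gas phase, and a barrier is counted from the minimum at the reactant end of the path. The two ends of the path are separated by a -8.1 kcal/mol reaction energy in electronic energy between the minima at the two ends of the path at ωB97M-V/def2-TZVP//B3LYP-D3(BJ)/def2-SVP in the gas phase. For the climb itself the computed result is a barrier of 75.6 kcal/mol in electronic energy above the minimum at the reactant end of the path at ωB97M-V/def2-TZVP//B3LYP-D3(BJ)/def2-SVP in the gas phase. Set against that number, the blind forecast of 57.0 kcal/mol for the barrier in electronic energy above the minimum at the reactant end of the path at ωB97M-V/def2-TZVP//B3LYP-D3(BJ)/def2-SVP in the gas phase lies 18.6 kcal/mol under the calculated value.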